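One new bond has to be made in `C[C:5](=[C:6](C)C)/[C:8](O)=[C:2](\C)N>>C[C:5]1=[C:8](O)[C:2](C)(N)[C:6]1(C)C`, and that bond is C2-C6. No bond is lost outright; three others change their order. C8-C2 drops to a single bond, C8-C5 rises to a double bond, and C5-C6 drops to a single bond. In the product as drawn, C2, C8, C5 and C6 make up a four-membered ring, with the hydroxyl group on C8, a methyl group on C5, two methyl groups on C6, and the amino group and a methyl group on C2. At the saddle point between the two minima, the reacting atoms form a ring of four atoms. The saddle point and the minima on both sides were optimised at B3LYP-D3(BJ)/def2-SVP, in gas phase; every other level in this case is a single point on that set of structures.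

How high does this step stand, then, and what does each level say of the same saddle point? How far apart are the numbers from one level to the next, and what of the energy between the two ends of the path? Which of the levels is right for this saddle point is a question that the comparison leaves open: it sets numbers side by side and ranks nothing. The level is B3LYP-D3(BJ)/def2-SVP in the gas phase and the energies are given in electronic energy, unless something else is named; a barrier is counted from the minimum at the reactant end of the path.

For the saddle point itself, the calculation gives a 35.8 kcal/mol barrier in electronic energy above the minimum at the reactant end of the path at B3LYP-D3(BJ)/def2-SVP in the gas phase. The first single point on those structures brings a 37.0 kcal/mol barrier in electronic energy above the minimum at the reactant end of the path at B3LYP/def2-SVP//B3LYP-D3(BJ)/def2-SVP in the gas phase. The second yields a 38.6 kcal/mol barrier in electronic energy above the minimum at the reactant end of the path at M06-2X/def2-TZVP//B3LYP-D3(BJ)/def2-SVP in the gas phase. The third returns a 37.7 kcal/mol barrier in electronic energy above the minimum at the reactant end of the path at ωB97M-V/def2-TZVP//B3LYP-D3(BJ)/def2-SVP in the gas phase.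

The two ends of the path are the next question, and the order of the levels stays as it was. The step comes with a reaction energy in electronic energy between the minima at the two ends of the path at B3LYP-D3(BJ)/def2-SVP in the gas phase that comes to 9.0 kcal/mol. The first single point brings a reaction energy in electronic energy between the minima at the two ends of the path at B3LYP/def2-SVP//B3LYP-D3(BJ)/def2-SVP in the gas phase that comes to 9.8 kcal/mol. The second delivers a reaction energy in electronic energy between the minima at the two ends of the path at M06-2X/def2-TZVP//B3LYP-D3(BJ)/def2-SVP in the gas phase that comes to 6.8 kcal/mol. The third closes the series with a reaction energy in electronic energy between the minima at the two ends of the path at ωB97M-V/def2-TZVP//B3LYP-D3(BJ)/def2-SVP in the gas phase that comes to 5.0 kcal/mol.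

With the barriers and reaction energies on the table, the remaining question is how far each barrier stands from the one at the level of the geometry. The dispersion term comes in that account with a line of its own. At B3LYP-D3(BJ)/def2-SVP, in electronic energy, the D3(BJ) dispersion term lowers the barrier, counted from the minimum at the reactant end of the path, by 1.2 kcal/mol. Two shifts against the level of the geometry remain, and they stand in the order of the single points above. Set against B3LYP-D3(BJ)/def2-SVP, M06-2X/def2-TZVP//B3LYP-D3(BJ)/def2-SVP raises the barrier, counted from the minimum at the reactant end of the path, by 2.8 kcal/mol, both in electronic energy in the gas phase. The last entry of the series belongs to the remaining level. Set against B3LYP-D3(BJ)/def2-SVP, ωB97M-V/def2-TZVP//B3LYP-D3(BJ)/def2-SVP raises the barrier, counted from the minimum at the reactant end of the path, by 2.0 kcal/mol, both in electronic energy in the gas phase.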